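The reaction is drawn as `CC(C)(C)Oc1cc[n:7][c:4]([N:5]=[N+:8]=[N-:9])c1>>CC(C)(C)Oc1cc[n:7]2[c:4](c1)[n:5][n:8][n:9]2`. On the left stands a pyridine ring with six ring atoms. Its nitrogen is N7, which carries no substituent. Next to it sits C4, which carries the azide chain: N5 on the ring carbon, N8 in the middle with the formal positive charge, N9 at the free end with the formal negative charge. The second ring neighbour of C4 is a carbon bearing hydrogen, and the carbon beyond that one holds a tert-butoxy group, across the ring from N7.

As drawn, from left to right, this step is an azide-tetrazole ring closure.

On the right, N9 is bonded to N7, so a ring closes through C4 and the chain. The right-hand structure holds a five-membered ring fused to the six-membered one, and the formal charges are gone. The tert-butoxy group stands in the same place on both sides. N7-N9 forms, the one new bond of the drawing, and no bond breaks.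

By bond order is meant the Wiberg bond order in the IAO basis. Along the step the calculation has the bond order of C4-N5 going up and that of N8-N9 going down. The drawings leave several things open. How does the energy stand on the way to the transition state, where does that transition state lie, how high is it, and how many stages does the path have?

The energy comes at the outset, and its convention is this: barriers are counted from the minimum at the reactant end of the path; unless something else is named they are given in electronic energy, in the gas phase, at B3LYP-D3(BJ)/def2-SVP. The atoms to look at are N7 and N9, the pair that the new bond joins. Here at 26% of the stretch of the path in which the bonds change the electronic energy at B3LYP-D3(BJ)/def2-SVP in the gas phase is 18.4 kcal/mol above the minimum at the reactant end of the path, with N7-N9 at 2.21 Å (bond order 0.23).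

Where, then, does the transition state lie? The transition state lies at 47% of the stretch of the path in which the bonds change.

How high is it? The path carries a barrier in electronic energy above the minimum at the reactant end of the path at B3LYP-D3(BJ)/def2-SVP in the gas phase that comes to 20.0 kcal/mol. Beside it stands a barrier in electronic energy above the minimum at the reactant end of the path at ωB97M-V/def2-TZVP//B3LYP-D3(BJ)/def2-SVP in the gas phase that comes to 19.5 kcal/mol.

How far have the bond changes come at that saddle point? Judged by how far the bond changes have come, the transition state is early.

And what is the place of the new ring bond on the same stretch, on its way from no bond to a full one? N7-N9 is half changed at 60% of the stretch of the path in which the bonds change.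

How many stages does the path have? The path has a single stage.

What is left to look at is the new ring bond on the other side of the transition state. There at 98% of the stretch of the path in which the bonds change the electronic energy at B3LYP-D3(BJ)/def2-SVP in the gas phase is 5.4 kcal/mol above the minimum at the reactant end of the path, with N7-N9 at 1.44 Å (bond order 1.08). At 98% of that stretch the path is not yet at its end: the energy there lies 4.1 kcal/mol above the minimum at the product end of the path. The step has a reaction energy in electronic energy between the minima at the two ends of the path at B3LYP-D3(BJ)/def2-SVP in the gas phase that comes to 1.3 kcal/mol. B3LYP-D3(BJ)/def2-SVP puts this step's reaction energy too high: on the same geometries ωB97M-V/def2-TZVP gives -4.4 kcal/mol. In electronic energy the step is therefore downhill, not uphill.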